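The forecaster in this case could see the structures of reactant and product, the bonds that change, the level, the medium and what was to be asked. It could see no number of the calculation: no energy, no distance and no bond order from the computed path. The step as drawn is `CO[C:8](=O)[C@:9]1(C)[CH:6]=[CH:2][CH:7]=[C:1]1C(F)(F)F>>CO[C:8](=O)[C@:1]1(C(F)(F)F)[C:9](C)=[CH:6][CH:2]=[CH:7]1`. As drawn, from left to right, this step is a [1,5]-sigmatropic shift of an acyl group around a cyclopentadiene ring.

The drawn ring holds five carbon atoms. In the reactant C9 is the saturated ring carbon, and it carries a methyl group and the ester group, whose carbonyl carbon is C8. Its ring neighbour C1 carries the trifluoromethyl group and is doubly bonded to C7, while C6 and C2 form the other double bond of the diene. As drawn, the C8-C9 bond breaks and a new C8-C1 bond forms, so the ester group moves from one ring carbon to its neighbour. C9-C6 and C7-C2 each rise to a double bond, while C1-C7 and C2-C6 each drop to a single bond. In the product C1 is the saturated carbon, bearing both the ester group and the trifluoromethyl group, and C9 keeps its methyl group as a member of the diene.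

From these structures the forecaster pictured a bridged transition state. It expected C8 to be partly bonded to both C9 and C1. It expected the ring to take on anionic character and the migrating carbon to take on some positive character. The forecaster reasoned that the trifluoromethyl group on C1 should stabilise that negative charge and lower the barrier. The methyl group on C9 was thought to disfavour anionic character at the carbon being vacated and to raise the barrier slightly. The forecaster concluded that the barrier would lie a little above that of the same shift on a ring without these two groups.

For the geometry, the forecaster expected both partial bonds to C8 to be long and close to equal. The forecaster expected the product to lie somewhat above the reactant. It reasoned that such a step should shift the transition state a little toward the product and leave the forming bond somewhat shorter than the breaking one. The forecaster concluded that the transition state would still be central.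

For what comes next, the level is M06-2X/def2-TZVP//B3LYP-D3(BJ)/def2-SVP in the gas phase and the energies are given in electronic energy with zero-point energy, unless something else is named; a barrier is counted from the minimum at the reactant end of the path. The path runs in one stage. How high is the climb from the reactant to the transition state? Keeping the structures of the saddle point and of the minima on both sides as B3LYP-D3(BJ)/def2-SVP gave them, the barrier in electronic energy with zero-point energy above the minimum at the reactant end of the path in the gas phase is 29.9 kcal/mol at B3LYP-D3(BJ)/def2-SVP, 30.2 kcal/mol at B3LYP/6-31G(d), 28.8 kcal/mol at PBE0-D3(BJ)/def2-TZVP, 32.4 kcal/mol at ωB97X-D/6-311+G(d,p) and 30.5 kcal/mol at M06-2X/def2-TZVP. The blind forecast of 26.0 kcal/mol for the barrier in electronic energy with zero-point energy above the minimum at the reactant end of the path at M06-2X/def2-TZVP//B3LYP-D3(BJ)/def2-SVP in the gas phase came out 4.5 kcal/mol too low.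

The surrounding medium is the next question. Going from the gas phase to the SMD (solvation model based on density) continuum model of acetonitrile at B3LYP-D3(BJ)/def2-SVP, in electronic energy, moves the barrier, counted from the reactant at its lowest located minimum, by 0.1 kcal/mol, which counts as about the same. Going from the gas phase to the SMD (solvation model based on density) continuum model of toluene at B3LYP-D3(BJ)/def2-SVP, in electronic energy, moves the barrier, counted from the reactant at its lowest located minimum, by 0.0 kcal/mol, which counts as about the same. For the step as a whole the calculation has a reaction energy in electronic energy with zero-point energy between the minima at the two ends of the path at M06-2X/def2-TZVP//B3LYP-D3(BJ)/def2-SVP in the gas phase that comes to 0.5 kcal/mol.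

The geometry comes next. For the bond that breaks, the optimised structures have a C8-C9 distance of 1.54 Å at the reactant end of the path and a C8-C9 distance of 1.94 Å at the transition state. The forecast of 2.18 Å for C8-C9 came out 0.24 Å too long. For the bond that forms, they have a C8-C1 distance of 1.54 Å at the product end of the path and a C8-C1 distance of 1.92 Å at the transition state. The forecast of 2.08 Å for C8-C1 came out 0.16 Å too long. Set side by side, C8-C1 at the transition state, 1.92 Å, and C8-C9, 1.94 Å, are about the same.

The ring and the ester carbon can also be followed through bond orders, and by bond order is meant the Wiberg bond order in the IAO basis, by charge the IAO charge, at B3LYP-D3(BJ)/def2-SVP. Within the ring the transition state has C9-C6 with a bond order of 1.34 at the transition state and C7-C2 with a bond order of 1.44. Beside these stand C1-C7 with a bond order of 1.32 and C2-C6 with a bond order of 1.43. The ester carbon is bound through C8-C1 with a bond order of 0.40 and C8-C9 with a bond order of 0.40. Measured against the two ends of the path, C8-C1 stands at 44% of its change in bond order, and C8-C9 stands at 57% of its change in bond order. On average the two forming and breaking bonds stand at 50% of their change in bond order. The blind forecast that the transition state would be central holds: this is a central transition state.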